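The forecaster thought at once of a three-atom unit adding across a double bond. That much can be read off the drawings: partner A is `[CH2:5]=[N+:9](C)[N-:4]C(C)=O`, which bears N4, C5 and N9, and partner B is `[CH2:1]=[CH:3]OC(C)=O`, which bears C1 and C3. In `CC(=O)[N-:4][N+:9](C)=[CH2:5]` the negatively charged N4 carries an acetyl group, the positively charged N9 carries a methyl group, and C5 is the methylene end. In `CC(=O)O[CH:3]=[CH2:1]` C3 bears the ester oxygen and C1 is the unsubstituted end of the alkene. The new bonds C5-C1 and N4-C3 form, and the result is the five-membered ring of `CC(=O)O[C@H]1CCN(C)N1C(C)=O`.

The forecaster reasoned that the acetyl group would pull electron density from N4 and leave it a poorer nucleophile. It thought that the ester oxygen would make C3 the electrophilic end of the alkene and C1 the nucleophilic end. The carbon-carbon contact was therefore expected to be the tighter of the two at the saddle point, and the nitrogen-carbon contact was expected to be clearly longer. For the climb, the forecaster judged that the alkene would be only weakly activated toward a partner of either kind, so that the barrier should be of middling height. The forecaster assumed that the dispersion correction would take something off, and that an energy free of thermal terms would carry no entropy penalty. On the place of the saddle point along the path, the forecaster argued that the heat released on ring closure would pull it toward the starting side, but it concluded that the tight carbon-carbon contact should put it in the middle.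

Now to the calculation, which treats the endo approach. The carbon-carbon contact comes up at the start: the optimised saddle point has C5-C1 measuring 2.18 Å at the transition state, against C5-C1 measuring 1.54 Å at the product end of the path. The blind forecast of 2.20 Å for C5-C1 at the transition state came out 0.02 Å too long, which counts as a hit. The other new bond appears in the same structure as N4-C3 measuring 2.30 Å. For this nitrogen-carbon distance, the forecast of 2.50 Å for N4-C3 came out 0.20 Å too long.

The height of the climb needs a convention: barriers are counted from the separated molecules; unless something else is named they are given in electronic energy, in the gas phase, at B3LYP-D3(BJ)/def2-TZVP//B3LYP-D3(BJ)/def2-SVP. With that settled, the calculation finds a barrier in electronic energy above the separated molecules at B3LYP-D3(BJ)/def2-TZVP//B3LYP-D3(BJ)/def2-SVP in the gas phase that comes to 12.2 kcal/mol. On the energy side, the blind forecast of 13.0 kcal/mol for the barrier in electronic energy above the separated molecules at B3LYP-D3(BJ)/def2-TZVP//B3LYP-D3(BJ)/def2-SVP in the gas phase came out 0.8 kcal/mol too high, which counts as a hit. The ring closure itself comes with a reaction energy in electronic energy between the separate, relaxed molecules of the two sides at B3LYP-D3(BJ)/def2-TZVP//B3LYP-D3(BJ)/def2-SVP in the gas phase that comes to -42.4 kcal/mol.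

What remains is how far the bonding has come at the top of the climb. A word on terms: by bond order is meant the Wiberg bond order in the IAO basis, by charge the IAO charge, at B3LYP-D3(BJ)/def2-SVP. Bond by bond, C5-C1 has covered 38% of the way to its product bond order at the transition state, and N4-C3 has covered 25% of the way to its product bond order. Across both, the two forming bonds have made 31% of their change in bond order on average. Concerning the place of the saddle point along the path, the blind forecast that the transition state would be central does not hold: the transition state is early. With the geometries unchanged, a better level, ωB97M-V/def2-TZVP, gives this step a reaction energy of -53.1 kcal/mol.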